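`Brc1cccc([C:9]([C@@H](c2ccccc2)c2ccccn2)=[O:2])c1.[FeH2:5]<-1<-2(<-[C-]#[O+])<-[P:3](C)(CC[NH:8]2CC[P:4]1(C)C)C`

Both sides of the step keep the bromophenyl ring, the carbon bearing phenyl and pyridyl groups, the pincer frame on Fe5, the carbon monoxide and H5a: `Brc1cccc([C:9]([C@@H](c2ccccc2)c2ccccn2)=[O:2])c1.[FeH2:5]<-1<-2(<-[C-]#[O+])<-[P:3](C)(CC[NH:8]2CC[P:4]1(C)C)C>>[FeH+:5]<-1<-2(<-[C-]#[O+])<-[P:3](C)(C)CC[NH:8]1CC[P:4]2(C)C.Brc1cccc([C@H:9]([C@@H](c2ccccc2)c2ccccn2)[O-:2])c1`. The step is the shift of a hydride from a pincer complex of iron to a carbonyl group, as far as the ion pair. An arrow in the drawing is a bond whose two electrons come from the ligand. Both energies and geometries stem from a neural network potential, OrbMol v2. In the starting complex Fe5 bears carbon monoxide and an amine pincer with two dimethylphosphino arms, alongside the hydrides H5b and H5a. The amine nitrogen N8 of that pincer carries H8, and the partner is a ketone whose C9 carries O2 and the bromophenyl ring. The two drawn molecules form one complex at the start. This is a single step of the cycle, from a complex taken as already formed. As the drawing has it, C9-H5b forms while Fe5-H5b breaks.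

The forecaster saw the structures, the type of step, the method and a remark on the start, but no number. The forecaster reasoned that H5b, lying across the metal from the second hydride H5a, was strongly activated: each hydride weakens the bond opposite it, and the electron-rich phosphino arms and the amine keep the iron rich despite the carbon monoxide. It judged the ketone a fairly good acceptor, as the bromoaryl ring withdraws electrons, and it noted some crowding at the carbon beside C9, while the small methyl groups on phosphorus left the approach open. It expected H8 to hold O2 by a hydrogen bond that strengthens as charge builds on O2, stabilising both the saddle point and the product, and it reasoned that N8 stays protonated, making the transfer stepwise with no concerted proton delivery. It pictured the product as a tight ion pair held together by attraction alone, with the alkoxide on H8 beside a cationic metal stabilised by H5a. It judged that the lost iron-hydride bond and carbonyl pi bond were not fully repaid, and it therefore expected a moderately uphill step. It also expected a modest barrier and, the step being uphill, a somewhat late saddle point with H5b nearly midway.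

The complex was computed as a singlet at all three points. C9-H5b is 1.66 Å at the top, and Fe5-H5b is 1.67 Å at the top. On C9-H5b at the saddle point the forecaster offered 1.60 Å, which is 0.06 Å too short; for Fe5-H5b in the transition structure the forecast came to 1.68 Å, 0.01 Å too long. O2···H8 comes to 2.12 Å at the top, and N8-H8 is 1.02 Å at the top. O2-C9 is 1.24 Å at the top, and Fe5-H5a is 1.54 Å at the top. Fe5-N8 is 2.07 Å at the top. At the top Fe5-P3 comes to 2.20 Å, and Fe5-P4 stands at 2.17 Å at the top. Bond lengths at the start and the end are left out, as too few were checked.

OrbMol v2 aims to copy ωB97M-V/def2-TZVPD, and a small network trained at that level on similar steps corrected the electronic energies. The electronic energies hold no zero-point energy, and a hydrogen moves in this step. The zero is the starting minimum, with gas-phase electronic energy. The step passes over a 6.7 kcal/mol barrier. The barrier counts from one conformer and arrangement of the partners, and a lower one may exist. The guess for the barrier, 10.0 kcal/mol, turned out 3.3 kcal/mol too high. The end lies 1.4 kcal/mol above the start, and for end minus start the forecast came to 6.0 kcal/mol, 4.6 kcal/mol too high. The step ends at an ion pair, in which O2 is held by H8 on N8. It is not drawn, but at the end H5b is still held by Fe5 as well. That pair faces a return barrier of 5.3 kcal/mol.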